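`CC[C@@H:6]([CH2:8]CC#N)[N+:3](C)(C)[O-:4]>>CC/[CH:6]=[CH:8]\CC#N.C[N:3](C)[OH:4]`

`CC[C@@H:6]([CH2:8]C(F)(F)F)[N+:3](C)(C)[O-:4]>>CC/[CH:6]=[CH:8]\C(F)(F)F.C[N:3](C)[OH:4]`

The two reactions drawn here belong to one class: read from left to right, each is a Cope elimination.

The single change between the two structures is the group on C8: the cyanomethyl member carries a cyanomethyl group there, the trifluoromethyl member a trifluoromethyl group. Each reactant is a tertiary amine oxide. Its nitrogen, N3, has a positive formal charge and bears two methyl groups, the carbon C6 and the oxygen O4, which has a negative formal charge. C6 is a stereocentre holding one hydrogen, an ethyl group and C8. C8 is a methylene carbon: besides C6, it holds the hydrogen H8, a second hydrogen and the varied group. The bond changes are the same in both members. H8 is transferred from C8 to O4, so H8-O4 forms and H8-C8 breaks. C6-N3 breaks in the same step, and C6-C8 rises to a double bond. The varied group therefore sits directly on a reacting atom, C8, and next to C6. The products are an alkene, with the ethyl group on C6 and the varied group on C8, and dimethylhydroxylamine, in which N3 retains its two methyl groups and O4 holds the former H8.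

The level B3LYP-D3(BJ)/def2-SVP and the gas phase apply to every barrier here; a gap is called only where it is larger than 1.0 kcal/mol; the zero of both barriers is the reactant at its lowest located minimum; both kinds of energy are computed on one set of geometries, optimised at B3LYP-D3(BJ)/def2-SVP, with the harmonic frequencies from there; to get the zero-point-corrected energy, the harmonic vibrations' zero-point energy is added to the electronic energy. In electronic energy, the cyanomethyl member has a barrier of 16.1 kcal/mol and the trifluoromethyl member one of 12.6 kcal/mol; between the two lies a gap of 3.5 kcal/mol, the trifluoromethyl member being the lower. For the cyanomethyl member the barrier in the zero-point-corrected energy is 12.1 kcal/mol, for the trifluoromethyl member it is 8.6 kcal/mol; the gap is 3.5 kcal/mol, and the lower barrier is the trifluoromethyl member's. With the change of the kind of energy the cyanomethyl member's barrier moves by -4.0 kcal/mol and the trifluoromethyl member's by -4.0 kcal/mol: taken as the trifluoromethyl member's barrier less the cyanomethyl member's, the gap is -3.5 kcal/mol before the change and after, the same to the tenth. Across 65 counted pairs of 82 reactions in this class, the sizes of the moves have these medians: 4.3 kcal/mol for a barrier, 0.4 kcal/mol for a gap; for eight of ten gaps the move is 0.7 kcal/mol or less; taken over the 57 pairs whose gap is called in electronic energy: the same order in the zero-point-corrected energy in 56, the other order in none, too close to call in 1; this pair is among those counted. If a further pair of this class is in question, carry the gap over from electronic energy to the zero-point-corrected energy unchanged and allow 0.7 kcal/mol, which covers eight cases of ten; a barrier by itself moves by 4.3 kcal/mol in the median, at least twice as far as a gap (0.4 kcal/mol); the 0.7 kcal/mol comes from the spread of the gaps' moves and says nothing of the error of the harmonic treatment. This pair's own move of the gap, 0.0 kcal/mol, lies within the 0.7 kcal/mol that covers eight cases of ten; the order of the two holds, with the trifluoromethyl member the lower in electronic energy as in the zero-point-corrected energy.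

How often such an estimate holds was counted on some computed cases of the class; for further cases it may hold less often.

The electronic barriers are better taken from ωB97M-V/def2-TZVP, which on the same geometries gives 26.1 kcal/mol for the cyanomethyl member and 19.0 kcal/mol for the trifluoromethyl member.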